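`C/[N:8]=[N+:9](\C)[N-:5]C(=O)C(F)(F)F.C[C:3]#[C:2]C(F)(F)F>>C[N:8]1[N:9](C)[N:5](C(=O)C(F)(F)F)[C:3](C)=[C:2]1C(F)(F)F`

`CC(=O)[N-:5]/[N+:9](C)=[N:8]/C.C[C:3]#[C:2]C(F)(F)F>>CC(=O)[N:5]1[N:9](C)[N:8](C)[C:2](C(F)(F)F)=[C:3]1C`

Taken from left to right as drawn, the one reaction is a 1,3-dipolar cycloaddition of an azimine to an alkyne and so is the other.

The trifluoroacetyl member and the acetyl member use the same alkyne, with a methyl group on C3 and a trifluoromethyl group on C2, and in both the azimine carries methyl groups on N8 and N9. On the left of each reaction stand two separate molecules, the azimine and the alkyne. The azimine is an open chain of three nitrogens, N8, N9 and N5, with N8-N9 drawn as a double bond, a formal plus charge on N9 and a formal minus charge on N5. On the right of each stands one molecule, a ring of five atoms running N8, N9, N5, C3, C2 and back to N8. The right-hand side has two bonds that the left-hand side lacks: N8-C2 and N5-C3, each a new bond. N8-N9 drops to a single bond, and C2-C3, drawn triple on the left, is drawn double in the ring. The formal charges are gone on the right. The one group changed between the two reactions is the group on N5: the trifluoroacetyl member carries a trifluoroacetyl group there, the acetyl member an acetyl group. On the left that group sits on the negatively charged end of the azimine, and on the right on a ring nitrogen. On each side its carbonyl carbon is bonded directly to N5, an atom whose bonds change, and the three fluorines or three hydrogens that tell the members apart stand further off.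

For both members the reaction energy is taken between the separate, relaxed molecules of the two sides, right-hand side less left-hand side; the four reaction energies are electronic energies, computed for the gas phase; a difference of 1.0 kcal/mol or less is too close to call; above that, the lower reaction energy is the more negative or less positive one; the four numbers rest on the structures optimised at B3LYP-D3(BJ)/def2-SVP. At B3LYP-D3(BJ)/def2-SVP, -61.7 kcal/mol is computed as the reaction energy of the trifluoroacetyl member, -69.7 kcal/mol as that of the acetyl member; the two differ by 8.0 kcal/mol, with the acetyl member the lower. At ωB97M-V/def2-TZVP the reaction energy of the trifluoroacetyl member is -58.4 kcal/mol and that of the acetyl member -67.6 kcal/mol; the acetyl member's reaction energy is the lower of the two, by 9.2 kcal/mol. The acetyl member's reaction energy less the trifluoroacetyl member's equals the energy of an exchange on paper, in which the acetyl member's reaction runs forwards and the trifluoroacetyl member's backwards. The shifts from B3LYP-D3(BJ)/def2-SVP to ωB97M-V/def2-TZVP are +3.3 kcal/mol (the trifluoroacetyl member) and +2.1 kcal/mol (the acetyl member); the difference between the two changes by 1.2 kcal/mol, from -8.0 kcal/mol to -9.2 kcal/mol. The count for this class covers 570 pairs built from 377 reactions: the median sizes are 1.6 kcal/mol for the shift of a reaction energy and 1.1 kcal/mol for the change of a difference; in eight pairs out of ten the change stays at 2.0 kcal/mol or less; for the 447 pairs that can be ranked at B3LYP-D3(BJ)/def2-SVP, the ranking at ωB97M-V/def2-TZVP is the same in 417, reversed in 1 and too close to call in 29; that count includes this pair. For a pair of the class that was not counted, the difference at B3LYP-D3(BJ)/def2-SVP serves as the estimate at ωB97M-V/def2-TZVP, to within 2.0 kcal/mol eight times out of ten; in 417 of the 447 ranked pairs the lower member stays the same; for a single reaction energy the median shift is 1.6 kcal/mol, above the difference's 1.1 kcal/mol yet under two times that; the 2.0 kcal/mol reflects how the differences scatter, not how accurate either level is. This pair: a change of 1.2 kcal/mol in the difference, within the 2.0 kcal/mol that covers eight pairs in ten; the ranking is the same both times: the acetyl member lies lower at B3LYP-D3(BJ)/def2-SVP and at ωB97M-V/def2-TZVP.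

How often such an estimate holds was counted on some computed cases of the class; for further cases it may hold less often.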